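Two bonds have to be made in `CC[N+:2](=[CH2:1])[O-:7].C[C:8](C1OCCO1)=[CH2:4]>>CC[N:2]1[CH2:1][CH2:4][C@:8](C)(C2OCCO2)[O:7]1`: C1-C4 and O7-C8. C1 is the methylene carbon on N2, and O7 is the oxygen on that same nitrogen, which carries the positive formal charge while O7 carries the negative one. C4 is the methylene end of the alkene, and C8 is its inner carbon, bearing the methyl group and the ring with two oxygens. C1-N2 drops to a single bond, and C4-C8 drops to a single bond. In the product, N2, C1, C4, C8 and O7 make up a five-membered ring with no formal charges. The step drawn here, read from left to right, is a 1,3-dipolar cycloaddition of a nitrone to an alkene.

At which level was the path between these structures located? The saddle point and the minima on both sides were optimised at B3LYP-D3(BJ)/def2-SVP in gas phase, and every other level named here is a single point on those geometries. At the saddle point the reacting atoms form a ring of five atoms, and the shape is endo, with methyl as the reference group.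

How high does that saddle point stand? For the energies, unless something else is named, an energy here is an electronic energy at B3LYP-D3(BJ)/def2-SVP in the gas phase and a barrier is counted from the separated molecules. The calculation places the step at a barrier of 5.7 kcal/mol in electronic energy above the separated molecules at B3LYP-D3(BJ)/def2-SVP in the gas phase.

What do the other levels give for the same saddle point? The single points start with a barrier of 13.8 kcal/mol in electronic energy above the separated molecules at B3LYP/6-31G(d)//B3LYP-D3(BJ)/def2-SVP in the gas phase. Next stands a barrier of 5.6 kcal/mol in electronic energy above the separated molecules at B3LYP-D3(BJ)/6-31G(d)//B3LYP-D3(BJ)/def2-SVP in the gas phase. The third single point yields a barrier of 7.2 kcal/mol in electronic energy above the separated molecules at M06-2X/6-31G(d)//B3LYP-D3(BJ)/def2-SVP in the gas phase.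

What separates the two sides of the step? The optimised minima give a -34.9 kcal/mol reaction energy in electronic energy between the separate, relaxed molecules of the two sides at B3LYP-D3(BJ)/def2-SVP in the gas phase. The single points give a -28.8 kcal/mol reaction energy in electronic energy between the separate, relaxed molecules of the two sides at B3LYP/6-31G(d)//B3LYP-D3(BJ)/def2-SVP in the gas phase. Next comes a -36.1 kcal/mol reaction energy in electronic energy between the separate, relaxed molecules of the two sides at B3LYP-D3(BJ)/6-31G(d)//B3LYP-D3(BJ)/def2-SVP in the gas phase. The third single point yields a -44.8 kcal/mol reaction energy in electronic energy between the separate, relaxed molecules of the two sides at M06-2X/6-31G(d)//B3LYP-D3(BJ)/def2-SVP in the gas phase.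

How far does each barrier lie from the one at the level of the geometry? Taking the single points in the same order, from B3LYP-D3(BJ)/def2-SVP to B3LYP/6-31G(d)//B3LYP-D3(BJ)/def2-SVP the barrier, counted from the separated molecules, rises by 8.1 kcal/mol; both barriers are in electronic energy in the gas phase. For the second of them, from B3LYP-D3(BJ)/def2-SVP to B3LYP-D3(BJ)/6-31G(d)//B3LYP-D3(BJ)/def2-SVP the barrier, counted from the separated molecules, moves by 0.1 kcal/mol: the two values count as about the same; both barriers are in electronic energy in the gas phase. For the third, from B3LYP-D3(BJ)/def2-SVP to M06-2X/6-31G(d)//B3LYP-D3(BJ)/def2-SVP the barrier, counted from the separated molecules, rises by 1.5 kcal/mol; both barriers are in electronic energy in the gas phase. Outside that comparison, ωB97M-V/def2-TZVP, which benchmarks usually find more accurate, gives this step a barrier of 11.3 kcal/mol and a reaction energy of -37.9 kcal/mol on the same geometries.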